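The question is this: how far along its path does the saddle point of this step lie, how does that go with the reaction energy, and does the step go with its class?

In answer, the groups at the reacting atoms can be read off the reaction as drawn, `Clc1ccc(-c2cc[c:2]([N:8]=[N+:4]=[N-:7])[n:6]c2)cc1>>Clc1ccc(-c2cc[c:2]3[n:8][n:4][n:7][n:6]3c2)cc1`. On the left, C2 is a carbon of a pyridine ring and bears the azide group through N8. N6 is the ring nitrogen directly bonded to C2, and it bears no substituent. The azide chain runs from N8 through N4 to N7, with a formal plus charge on N4 and a formal minus charge on N7. The other ring neighbour of C2 is a carbon bearing hydrogen. The other ring neighbour of N6 is also a carbon bearing hydrogen, and the ring carbon beyond it bears the chlorophenyl group, whose chlorine stands para to the link between the two rings. That group therefore sits on an atom that is bonded to none of the reacting atoms.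

The step drawn here, read from left to right, is an azide-tetrazole ring closure.

The reactant is a pyridine with an open azide chain on one ring carbon. The product has the same atoms, arranged as a six-membered ring with a five-membered ring fused to it. One bond forms: N6-N7 is the new bond, and it joins the ring nitrogen to the end nitrogen of the azide chain. The new ring runs through C2, N8, N4, N7 and N6, and C2 and N6 belong to both rings. C2-N8, drawn single in the azide, is a bond of the new ring in the product, and N4-N7, drawn double in the azide, is a bond of that ring as well. In the product, N6 has three ring neighbours: C2, N7 and the carbon bearing hydrogen. The formal charges on N4 and N7 belong to the reactant alone, and the product is drawn with a neutral atom at every position. The chlorophenyl group stands on the same ring carbon on both sides of the arrow.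

How far a bond has come means the share that it has made of its change in Wiberg bond order between the path's two ends; energies are electronic, at B3LYP-D3(BJ)/def2-SVP, in the gas phase, counted from the minimum at the reactant end of the path. This step's barrier is 20.8 kcal/mol and its reaction energy +1.8 kcal/mol. At the saddle point N6-N7 measures 1.97 Å (bond order 0.45). There the forming bond has come 37% of its way; in its class, 382 steps computed alike, the median is 36% and eight of ten lie between 23% and 39%: this step lies inside that span. Halved at the median of their reaction energies, +0.9 kcal/mol, these steps show a median of 25% at the saddle points of the half with the lower reaction energies and of 38% in the other half: in this class the bonds have come less far at the saddle points of the steps with the lower reaction energies; this step is of the half with the higher reaction energies. Taken class by class, 87 classes computed alike: the classes' saddle points lie at a median of 27% in the third with the most downhill median reaction energies (-107.9 kcal/mol to -31.5 kcal/mol), 39% in the middle third, 51% in the third at the uphill end (-9.5 kcal/mol to +39.7 kcal/mol); this step's class, at +0.9 kcal/mol, belongs to the last third; for related steps textbooks know this direction, the more downhill the earlier the saddle point, as the Hammond postulate. B3LYP-D3(BJ)/def2-SVP puts this step's reaction energy too high: on the same geometries ωB97M-V/def2-TZVP gives -4.0 kcal/mol. In electronic energy the step is therefore downhill, not uphill. At ωB97M-V/def2-TZVP the median reaction energy for this step's class would be about -5 kcal/mol in place of +0.9 kcal/mol, so over half of the steps counted for it are downhill, not uphill.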